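Student: How close can somebody come to the barrier and the transition-state geometry of this cycloaddition with nothing but the drawn structures?

Tutor: Let us follow a forecaster who tried just that. On seeing the structures, the forecaster thought of a cycloaddition in which a five-membered ring with one oxygen serves as the diene and an alkene bearing a dimethylamide group serves as the other component. The forecaster reasoned that the ring gives up its delocalization on the way to the bicyclic adduct, and that the barrier should therefore stand above that of an open diene. It reasoned further that the dimethylamide group would activate the alkene only weakly. The forecaster expected the chlorine on the ring to add to the cost as well. From these three thoughts the forecaster concluded that the barrier should lie toward the upper range for cycloadditions of this ring.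

On the geometry, the forecaster argued that the unsubstituted end of the alkene should be the end that accepts electron density. The forecaster expected the bond from that end to the chlorine-bearing carbon to be the shorter of the two new bonds at the saddle point. The bond from the carbon next to the carbonyl group was expected to be the longer one, and the forecaster thought that the difference should stay moderate. As for the position of the saddle point along the path, the forecaster guessed a central one.

Now to the molecules themselves and their labels. To fix the names, partner A is `Cl[c:4]1[cH:8][cH:6][cH:2]o1`, which bears C2, C4, C6 and C8, and partner B is `[CH2:5]=[CH:9]C(=O)N(C)C`, which bears C5 and C9. The whole change is written `Cl[c:4]1o[cH:2][cH:6][cH:8]1.CN(C)C(=O)[CH:9]=[CH2:5]>>CN(C)C(=O)[C@H:9]1[C@H:2]2O[C@:4](Cl)([CH:8]=[CH:6]2)[CH2:5]1`. In the drawing, C4-C5 forms and C2-C9 forms, and a six-membered carbon ring is closed, bridged by the oxygen. C8-C6 rises to a double bond, while C4-C8 drops to a single bond, C6-C2 drops to a single bond, and C5-C9 drops to a single bond. The reacting atoms form a ring of six at the transition state, which has the exo shape, with the amide carbonyl group s-cis to the reacting C5-C9 double bond.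

Take the geometry of the saddle point next, one new bond at a time. The optimised structure has C4-C5 at 2.00 Å at the transition state. For this bond, the forecast of 2.18 Å for C4-C5 came out 0.18 Å too long. The other new bond appears as C2-C9 at 2.29 Å. The forecast of 2.32 Å for C2-C9 came out 0.03 Å too long, which counts as a hit.

Lengths tell where the atoms are; bond orders tell how much bonding there is. A word on terms: by bond order is meant the Wiberg bond order in the IAO basis, by charge the IAO charge, at B3LYP-D3(BJ)/def2-SVP. On that measure, C4-C5 stands at 52% of its change in bond order at the transition state, and C2-C9 stands at 36% of its change in bond order. Across the pair, the two forming bonds have made 44% of their change in bond order on average. The calculation also assigns a synchronicity of 0.83 at the transition state. On the place of the saddle point along the path, the blind forecast that the transition state would be central holds: the transition state is central.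

That leaves the height of the barrier, which is what you asked about at the start. The convention comes beforehand: barriers are counted from the separated molecules; unless something else is named they are given in electronic energy, in the gas phase, at PBE0-D3(BJ)/def2-TZVP//B3LYP-D3(BJ)/def2-SVP. Splitting the climb into parts of the two partners, the 22.6 kcal/mol of electronic energy to distort partner A, the 10.9 kcal/mol of electronic energy to distort partner B and the electronic interaction energy of -18.2 kcal/mol between them add up to the barrier of 15.3 kcal/mol in electronic energy above the separated molecules at B3LYP-D3(BJ)/def2-SVP in the gas phase. With another functional the calculation gives a barrier in electronic energy above the separated molecules at ωB97M-V/def2-TZVP//B3LYP-D3(BJ)/def2-SVP in the gas phase that comes to 18.8 kcal/mol. Under the stated convention the saddle point stands at a barrier in electronic energy above the separated molecules at PBE0-D3(BJ)/def2-TZVP//B3LYP-D3(BJ)/def2-SVP in the gas phase that comes to 14.9 kcal/mol. Here the blind forecast of 22.5 kcal/mol for the barrier in electronic energy above the separated molecules at PBE0-D3(BJ)/def2-TZVP//B3LYP-D3(BJ)/def2-SVP in the gas phase came out 7.6 kcal/mol too high.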